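Student: How high is the barrier for splitting methane out of this carbamate, and how does a guess made from the drawings alone compare with the calculation?

Tutor: Begin with what the forecaster could see. It had the reactant `C=[C:3]([NH:6]C(=O)O)[CH3:2]`, the two products `[CH4:2]` and `C=[C:3]=[N:6]C(=O)O`, and the list of bonds that change. It had no geometry, no energy and no bond order of any kind.

The drawings themselves say this. In the reactant, C3 carries the methyl carbon C2 and the nitrogen N6, and N6 carries H6 and the carboxyl group. In the products, the former H6 sits on C2 as part of methane. So C2-H6 forms, N6-H6 breaks and C2-C3 breaks. The four reacting atoms C2, C3, N6 and H6 make a ring of four at the saddle point.

Now the reasoning. The forecaster reasoned that three bonds would have to change at once around that small ring. It thought that the carbon-carbon single bond would be costly to sever, and that the leaving methyl group would have neither a lone pair nor a pi system to bridge with. The forecaster judged that the carboxyl group on nitrogen would give only a small net help to the hydrogen transfer. From all this it expected a very high barrier. The forecaster also assumed that the products would lie above the reactant, and it inferred that the transition state would therefore be late. It pictured C2-C3 as stretched beyond a bonding distance there, and it expected C2-H6 to be the better part formed.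

Next, the geometry of the saddle point. The calculation gives lengths of 1.25 Å for C2-H6 and 1.49 Å for N6-H6 and 1.82 Å for C2-C3 at the transition state. To judge how far each bond has changed we need bond orders, and the bond orders are of Wiberg's kind, in the IAO basis and the charges are IAO charges, at B3LYP-D3(BJ)/def2-SVP on the data set's geometries. For the hydrogen's old bond, N6-H6 has made 76% of its change in bond order at the transition state. For its new bond and for the carbon-carbon bond, C2-H6 has made 41% of its change in bond order, and C2-C3 has made 43% of its change in bond order. By bond order, then, C2-H6 falls short of the forecaster's guess that it would be the better part formed. As an average, the three forming and breaking bonds have made 54% of their change in bond order on average. The calculation also gives an N6-C3 bond order of 1.35.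

Now the energies, with one convention for all of them: what follows is electronic energy at B3LYP-D3/TZVP in the gas phase wherever nothing else is named, with each barrier counted from the reactant as the data set optimised it on its own. The saddle point and the energies, at B3LYP-D3/TZVP, come from the RGD1 data set, which assigned the saddle point to this reaction with a trained classifier and reports no path followed from it at a DFT level; ours, on the data set's geometries, are the bond orders and charges, at B3LYP-D3(BJ)/def2-SVP. For the forward climb the calculation gives a barrier in electronic energy at B3LYP-D3/TZVP in the gas phase (above the reactant as the data set optimised it on its own) that comes to 112.7 kcal/mol. Between the two sides it gives a 33.0 kcal/mol reaction energy in electronic energy at B3LYP-D3/TZVP in the gas phase (between the molecules of the two sides, each as the data set optimised it on its own). For the way back it gives a reverse barrier in electronic energy at B3LYP-D3/TZVP in the gas phase (above the separate products, each as the data set optimised it on its own) that comes to 79.7 kcal/mol.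

That leaves the verdicts, item by item. On the barrier: the blind forecast of 78.0 kcal/mol for the barrier in electronic energy at B3LYP-D3/TZVP in the gas phase (above the reactant as the data set optimised it on its own) lies 34.7 kcal/mol under the calculated value. On the position of the saddle point: the blind forecast that the transition state would be late does not hold: the transition state is central. On the new bond to hydrogen: the blind forecast of 1.45 Å for C2-H6 at the transition state is 0.20 Å longer than the calculated value. On the bond to the methyl group: the forecast of 2.25 Å for C2-C3 is 0.43 Å longer than the calculated value.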